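`CC(/C=C/C(O)=C1\C(=O)CN(C)C1=O)=C\[C@H:7](C)[CH:3]1[CH2:2][CH2:4][CH2:6][CH2:1][CH2:5]1`

A methyl group and a long dienyl chain sit on C7, and C7 is the lone substituent on a saturated carbocycle, bonded to it at C3. From C7 the chain runs through a vinyl carbon, a carbon bearing a further methyl group and alternating double bonds to an enol carbon. That enol carbon is doubly bonded to a polar nitrogen ring, which carries two carbonyl groups and a methyl group on nitrogen. The molecule is `CC(/C=C/C(O)=C1\C(=O)CN(C)C1=O)=C\[C@H:7](C)[CH:3]1[CH2:2][CH2:4][CH2:6][CH2:1][CH2:5]1`. The moving atoms are C3-C5-C1-C6-C4-C2, closing back on C3; the bonds stay as drawn from start to end, and the ring's shape is what changes. The motion is a cyclohexane ring passing out of its chair. Along this ring, C1, C2, C4, C5 and C6 each carry hydrogens alone, and C3 carries C7 and a hydrogen. In the chair, C7 on C3 is equatorial. Behind energies and geometries stands OrbMol v2, a neural network potential.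

The forecaster, given only the drawing and the motion, judged that the ring itself set most of the cost, with ring bonds forced from staggered towards eclipsed and ring angles widening on the way to a half-chair-like summit. The substituent on C3 began comfortably, the forecaster thought, with only mild gauche contacts to C2 and C5, and the polar ring at the far end of the chain seemed a spectator whose internal hydrogen bond stayed untouched. On the way up, the forecaster reasoned, C7 was free to turn about the C3-C7 bond, and if the flattening centred away from C3 the group stayed pseudo-equatorial and added very little. In the twist-boat, the forecaster placed C7 at a roomy site, where its branching left a little extra crowding that relief of gauche contacts partly offset. The forecaster therefore judged that the barrier and the end state both lay near the values of the unsubstituted ring.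

The two minima are a chair and a twist-boat. The ring's puckering amplitude goes from 0.57 Å in the chair to 0.58 Å at the saddle and to 0.79 Å in the twist-boat. These values describe the path from start to end through its transition state, and the chain and the polar ring lie outside the moving part. The measure is gas-phase electronic energy, from the starting minimum. The path from the chair crosses a barrier of 11.1 kcal/mol. One initial conformer underlies the barrier. On the barrier the forecaster offered 10.8 kcal/mol, which is 0.3 kcal/mol too low. The step ends 5.3 kcal/mol above its start. On the end minus the start the forecaster named 6.0 kcal/mol, which is 0.7 kcal/mol too high. The potential approximates ωB97M-V/def2-TZVPD. The twist-boat then faces a barrier of 5.8 kcal/mol for the way back. Other ways out of this chair, and the other chair, were not computed.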